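Start with the drawing: `C[CH:9]=[N+:7]=[N-:5].COC[CH:1]=[S:8]>>COC[C@H:1]1[N:5]=[N:7][C@@H:9](C)[S:8]1`. C9 carries a methyl group and one hydrogen, and it is joined to the central nitrogen N7, with N5 at the end of the chain. N7 bears the formal plus charge and N5 the formal minus. C1 carries a methoxymethyl group and one hydrogen, and S8 is doubly bonded to it. As drawn, from left to right, this step is a 1,3-dipolar cycloaddition of a diazo compound to a thiocarbonyl group. Partner A is `C[CH:9]=[N+:7]=[N-:5]`, which bears N5, N7 and C9, and partner B is `COC[CH:1]=[S:8]`, which bears C1 and S8.

Now what has to change. Two bonds form, C9-S8 and N5-C1, and a five-membered ring closes. In that ring S8 links C1 and C9, while N5 and N7 bridge the same two carbons on the other side. C9-N7 drops to a single bond, and so does S8-C1. N7-N5 is drawn double on both sides. Open points for later: how long are the new bonds at the transition state, how far has each one come, which partner gives electrons, how high is the climb and where does the step end?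

Geometry comes next. The saddle point, with a single imaginary frequency of 255i cm-1, has lengths of 2.52 Å for C9-S8 and 2.29 Å for N5-C1 at the transition state. For scale, the finished ring has C9-S8 measuring 1.85 Å at the product end of the path and N5-C1 measuring 1.48 Å.

How far has each bond come? The bond orders are of Wiberg's kind, in the IAO basis and the charges are IAO charges, at B3LYP-D3(BJ)/def2-SVP. The saddle point carries C9-S8 with a bond order of 0.28 at the transition state and N5-C1 with a bond order of 0.28. C9-S8 has covered 25% of the way to its product bond order, and N5-C1 has covered 23% of the way to its product bond order. At the transition state, C9-S8 and N5-C1 are about equally far along. The bonds inside the two partners stand at C9-N7 with a bond order of 1.35 at the transition state, S8-C1 with a bond order of 1.60 and N7-N5 with a bond order of 2.28.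

Where does this point lie between the two ends? On average the two forming bonds stand at 24% of their change in bond order, and this is an early transition state. As for the shape of the path, along the path the bonds change in one stage.

Which partner gives electrons? Partner A has given up 0.20 e of charge at the transition state, and partner B has taken up 0.20 e of charge at the transition state. On the orbital side, the gap from the HOMO of partner A to the LUMO of partner B at B3LYP-D3(BJ)/def2-SVP, 3.3 eV, is smaller than the gap from the HOMO of partner B to the LUMO of partner A at B3LYP-D3(BJ)/def2-SVP, 5.0 eV.

Last come the energies, and the convention needs fixing for them. The level is ωB97M-V/def2-TZVP//B3LYP-D3(BJ)/def2-SVP in the gas phase and the energies are given in free energy (harmonic, 1 atm), unless something else is named; a barrier is counted from the complex of the two partners. How high is the climb? The calculation gives a barrier in free energy (harmonic, 1 atm) above the complex of the two partners at ωB97M-V/def2-TZVP//B3LYP-D3(BJ)/def2-SVP in the gas phase that comes to 6.5 kcal/mol. And where does the step end? The path closes with a reaction energy in free energy (harmonic, 1 atm) between the minima at the two ends of the path at ωB97M-V/def2-TZVP//B3LYP-D3(BJ)/def2-SVP in the gas phase that comes to -29.9 kcal/mol.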